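`CO[C:9](=[CH2:7])[CH2:5][O:2][C:1](SC)=[S:3]`

I start with the ring of six atoms in which the bonds change: S3, C1, O2, C5, C9 and C7. I write the step down as drawn: `CO[C:9](=[CH2:7])[CH2:5][O:2][C:1](SC)=[S:3]>>CO[C:9]([CH2:7][S:3][C:1](SC)=[O:2])=[CH2:5]`. As drawn, from left to right, this step is a concerted [3,3] rearrangement of an O-allylic thiono compound to the S-allylic thiolo compound.

I read the reactant atom by atom. S3 is double-bonded to C1. C1 also holds O2 and a methylthio group. O2 is joined to C5, and C5 is joined to C9. C9 carries a methoxy group and is double-bonded to C7. The atoms run as an open chain, and S3 and C7 are its two ends.

Now the product. C1 is double-bonded to O2 and still holds the methylthio group. S3 is joined to C7. C9 keeps the methoxy group and is double-bonded to C5, a methylene end.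

I do the bookkeeping. S3-C7 forms. O2-C5 breaks. C1-O2 rises to a double bond. S3-C1 drops to a single bond. C5-C9 rises to a double bond. C9-C7 drops to a single bond.

I fix my conventions: what follows is electronic energy at B3LYP-D3(BJ)/def2-SVP in the gas phase wherever nothing else is named, with each barrier counted from the minimum at the reactant end of the path. For the bonds, bond orders are Wiberg bond orders in the IAO basis.

Now I walk the path from the reactant end. My eyes go to S3-C7 and O2-C5. At 3% of the stretch of the path in which the bonds change the electronic energy at B3LYP-D3(BJ)/def2-SVP in the gas phase is 15.8 kcal/mol above the minimum at the reactant end of the path, with S3-C7 at 2.84 Å (bond order 0.05), O2-C5 at 1.53 Å (0.82).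

Where does the transition state lie? The transition state lies at 33% of the stretch of the path in which the bonds change. Judged by how far the bond changes have come at the transition state, 41% on average (under 40% early, over 60% late), the transition state is central; the per cent of the stretch says where it lies on the way, which is another measure.

How high is it? The calculation finds a barrier of 26.3 kcal/mol in electronic energy above the minimum at the reactant end of the path at B3LYP-D3(BJ)/def2-SVP in the gas phase. Beside it stands a barrier of 32.9 kcal/mol in electronic energy above the minimum at the reactant end of the path at ωB97M-V/def2-TZVP//B3LYP-D3(BJ)/def2-SVP in the gas phase.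

I note the shape: the six reacting atoms form a boat at the transition state. The path has a single stage.

Do O2-C5 and S3-C7 change together or one after the other? Along the path O2-C5 changes before S3-C7.

Where does each of them reach the midpoint of its change? O2-C5 reaches half of its change at 30% of the stretch of the path in which the bonds change, and S3-C7 reaches half of its change at 51% of that stretch.

Which of the two bonds has come further at the transition state? At the transition state, S3-C7 is less advanced than O2-C5.

I go on along the path and check S3-C7 and O2-C5 once more. At 97% of the stretch of the path in which the bonds change the electronic energy at B3LYP-D3(BJ)/def2-SVP in the gas phase is 5.3 kcal/mol above the minimum at the reactant end of the path, with S3-C7 at 1.99 Å (bond order 0.87), O2-C5 at 2.58 Å (0.02).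

The point at 97% of that stretch is not the path's end: its energy stands 15.4 kcal/mol above the minimum at the product end of the path. The step has a reaction energy in electronic energy between the minima at the two ends of the path at B3LYP-D3(BJ)/def2-SVP in the gas phase that comes to -10.1 kcal/mol.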